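On the left of `COC(=O)[C:8]1=[C:10](c2cccc([N+](=O)[O-])c2)[O:4][C:3](=[O:6])[C:7]1=[O:9]>>COC(=O)[C:8]([C:10](c1cccc([N+](=O)[O-])c1)=[O:4])=[C:7]=[O:9].[C-:3]#[O+:6]` stands a five-membered ring of C3, O4, C10, C8 and C7. C3 is bonded to O4 and C7 and carries the exocyclic oxygen O6. Its neighbour C7 carries the exocyclic oxygen O9. C8 bears the ester group, and C10 bears O4 and a phenyl ring with a nitro group in the meta position. The step drawn here, read from left to right, is a loss of carbon monoxide from a furan-2,3-dione to an alpha-oxoketene.

Reading across the arrow, O4-C3 breaks and C3-C7 breaks, and C3 departs with O6. In the open-chain product, O4-C10 rises to a double bond, C7-C8 rises to a double bond, and C8-C10 drops to a single bond, while in the carbon monoxide C3-O6 rises to a triple bond. The ester group and the nitrophenyl ring stand unchanged on C8 and C10.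

The saddle point and the minima on both sides were optimised at B3LYP-D3(BJ)/def2-SVP, and each other level is a single point on those geometries. How high is the saddle point above the ring? What do the other levels give for this one saddle point, and how far do their numbers differ from those of the geometry's own level?

What follows is electronic energy at B3LYP-D3(BJ)/def2-SVP in the gas phase wherever nothing else is named, with each barrier counted from the reactant at its lowest located minimum. For the ring opening, the calculation arrives at a barrier in electronic energy above the reactant at its lowest located minimum at B3LYP-D3(BJ)/def2-SVP in the gas phase that comes to 29.0 kcal/mol. The second level supplies a barrier in electronic energy above the reactant at its lowest located minimum at PBE0-D3(BJ)/def2-TZVP//B3LYP-D3(BJ)/def2-SVP in the gas phase that comes to 31.6 kcal/mol. The third level yields a barrier in electronic energy above the reactant at its lowest located minimum at ωB97X-D/def2-TZVP//B3LYP-D3(BJ)/def2-SVP in the gas phase that comes to 28.8 kcal/mol.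

Now the two ends of the step, the ring on one side and its two products on the other. Between them lies a reaction energy in electronic energy between the separate, relaxed molecules of the two sides at B3LYP-D3(BJ)/def2-SVP in the gas phase that comes to 19.6 kcal/mol. The second level returns a reaction energy in electronic energy between the separate, relaxed molecules of the two sides at PBE0-D3(BJ)/def2-TZVP//B3LYP-D3(BJ)/def2-SVP in the gas phase that comes to 21.5 kcal/mol. The third level has a reaction energy in electronic energy between the separate, relaxed molecules of the two sides at ωB97X-D/def2-TZVP//B3LYP-D3(BJ)/def2-SVP in the gas phase that comes to 12.5 kcal/mol.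

What remains is the distance of each barrier from the one at the geometry's own level, taken in the same order. In electronic energy in the gas phase, the change from B3LYP-D3(BJ)/def2-SVP to PBE0-D3(BJ)/def2-TZVP//B3LYP-D3(BJ)/def2-SVP raises the barrier, counted from the reactant at its lowest located minimum, by 2.6 kcal/mol. In electronic energy in the gas phase, the change from B3LYP-D3(BJ)/def2-SVP to ωB97X-D/def2-TZVP//B3LYP-D3(BJ)/def2-SVP moves the barrier, counted from the reactant at its lowest located minimum, by 0.2 kcal/mol, which counts as about the same.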